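`Cl[C:7]#[N+:4][O-:6].COc1ccc(C[C:2]#[CH:1])cc1`

Let us start with what you can read off the drawing. In one molecule, C7 carries a chlorine atom and is triple-bonded to N4, and N4 carries O6; as drawn, N4 has a formal positive charge and O6 a formal negative charge. In the other molecule, C1 and C2 are the two ends of a triple bond. C1 carries a hydrogen atom, and C2 carries a methylene group leading to a benzene ring with a methoxy group at the opposite position. Here is the reaction as drawn: `Cl[C:7]#[N+:4][O-:6].COc1ccc(C[C:2]#[CH:1])cc1>>COc1ccc(C[c:2]2[c:7](Cl)[n:4][o:6][cH:1]2)cc1`.

Which class of step is this? The step drawn here, read from left to right, is a 1,3-dipolar cycloaddition of a nitrile oxide to an alkyne.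

Now compare the two sides of the arrow. Two new bonds form: C7-C2 and O6-C1. The chlorine atom stays on C7, the hydrogen atom stays on C1, and the methylene group stays on C2. The product as drawn holds a ring of five atoms. You can walk round it from C1 to C2, on to C7, N4 and O6, and back to C1. The triple bonds C7-N4 and C2-C1 of the left side now lie inside that ring.

What the drawing leaves open is the energy of this change and the place of the transition state on the path. For all that comes, unless something else is named, an energy here is an electronic energy at B3LYP-D3(BJ)/def2-SVP in the gas phase, and a barrier is counted from the complex of the two partners. One more convention: by bond order is meant the Wiberg bond order in the IAO basis.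

Now follow the path from the reactant end, and watch C7-C2 and O6-C1: 3% into the stretch of the path in which the bonds change, the electronic energy at B3LYP-D3(BJ)/def2-SVP in the gas phase stands at 9.6 kcal/mol above the complex of the two partners; C7-C2 is 2.55 Å long (bond order 0.07), O6-C1 is 2.53 Å long (0.07).

Where does the transition state lie? The transition state lies at 22% of the stretch of the path in which the bonds change.

How high does it stand? The climb comes out as a barrier of 12.6 kcal/mol in electronic energy above the complex of the two partners at B3LYP-D3(BJ)/def2-SVP in the gas phase. Beside it stands a barrier of 15.8 kcal/mol in electronic energy above the complex of the two partners at ωB97M-V/def2-TZVP//B3LYP-D3(BJ)/def2-SVP in the gas phase.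

How far have C7-C2 and O6-C1 come at that point, measured by bond order? The two forming bonds have made 17% of their change in bond order at the transition state, on average: by that measure (under 40% early, over 60% late) it is early; where it lies on the way, in per cent of the stretch, is another measure.

In the calculation, the path runs in one stage.

Now look at C7-C2 and O6-C1 once more: 50% into the stretch of the path in which the bonds change, the electronic energy at B3LYP-D3(BJ)/def2-SVP in the gas phase stands at 1.4 kcal/mol below the complex of the two partners; C7-C2 is 1.93 Å long (bond order 0.65), O6-C1 is 2.08 Å long (0.53). The point at 50% of that stretch is not the path's end: its energy stands 82.9 kcal/mol above the minimum at the product end of the path. The step has a -84.3 kcal/mol reaction energy in electronic energy between the minima at the two ends of the path at B3LYP-D3(BJ)/def2-SVP in the gas phase.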